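A: Take `[CH2:9]=[CH:8][CH2:7][S:3][C:5](=[CH2:6])c1ccccn1` and `[CH2:9]=[CH:8][CH2:7][S:3][C:5](=[CH2:6])C(C)(C)C`. Each has an allyl chain on S3 and a methylene end, C6, on C5. The two differ in one group, on C5: a 2-pyridyl ring in one, a tert-butyl group in the other.

B: Where does that group stand relative to the reacting atoms?

A: On a reacting atom, though C5 has the same three neighbours on both sides of the reaction. S3, C5, C6, C7, C8 and C9 are the six atoms of the ring that reacts, and the varied group stands outside that ring.

B: Which bonds change?

A: C6-C9 forms and S3-C7 breaks. C5-S3 rises to a double bond and C6-C5 drops to a single bond. C7-C8 rises to a double bond and C8-C9 drops to a single bond.

B: What would one expect from the structures alone?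

A: The forecaster reasoned that C5 would take on thiocarbonyl character and a partial positive charge at the transition state. It reasoned that the 2-pyridyl ring would spread that charge through conjugation. It expected the tert-butyl group to offer only weak help. The forecaster expected the 2-pyridyl member to have the lower barrier, and it guessed a size for the gap. The level is ωB97M-V/def2-TZVP//B3LYP-D3(BJ)/def2-SVP in the gas phase and the energies are given in electronic energy, unless something else is named; a barrier is counted from the reactant at its lowest located minimum. The blind forecast that the 2-pyridyl member would have the lower barrier holds: the barrier in electronic energy above the reactant at its lowest located minimum at ωB97M-V/def2-TZVP//B3LYP-D3(BJ)/def2-SVP in the gas phase for the 2-pyridyl member, 22.2 kcal/mol, is lower than that for the tert-butyl member, 25.9 kcal/mol. On the size of the gap, the blind forecast of 2.0 kcal/mol for the gap by which the 2-pyridyl member would lie below the other, both barriers taken in electronic energy above the reactant at its lowest located minimum at ωB97M-V/def2-TZVP//B3LYP-D3(BJ)/def2-SVP in the gas phase, came out 1.7 kcal/mol too small, which counts as a hit.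

B: And from one member to the other?

A: The barrier in electronic energy above the reactant at its lowest located minimum at ωB97M-V/def2-TZVP//B3LYP-D3(BJ)/def2-SVP in the gas phase of the 2-pyridyl member lies 3.7 kcal/mol below that of the tert-butyl member.

B: Then the transition states. Which bond do you look at now?

A: S3 is bonded to C5, where the change was made. The bond to look at is S3-C7. Bond orders are Wiberg bond orders in the IAO basis and charges are IAO charges, at B3LYP-D3(BJ)/def2-SVP. The share of its change in bond order that S3-C7 has made at the transition state of the tert-butyl member, 53%, is larger than that at the transition state of the 2-pyridyl member, 47%.

B: And C6-C9, the bond that forms?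

A: In the 2-pyridyl member the two bonds can be set side by side: S3-C7 and C6-C9 are about equally far along at the transition state of the 2-pyridyl member. Across the pair, the two members are about the same in the share of its change in bond order that C6-C9 has made, the charge on C7 and the charge on C9, all at the transition state.

B: Where does the saddle point stand on the path?

A: The transition state is central in both members.

B: And where does the step end?

A: Each product has S3 doubly bonded to C5. The reaction energy in electronic energy between the separate, relaxed molecules of the two sides at ωB97M-V/def2-TZVP//B3LYP-D3(BJ)/def2-SVP in the gas phase for the tert-butyl member, -4.3 kcal/mol, and that for the 2-pyridyl member, -4.2 kcal/mol, are about the same.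

B: That leaves the two ring atoms next to C5.

A: Start with the methylene end: the charge on C6 at the transition state of the tert-butyl member, -0.26 e, is more negative than that at the transition state of the 2-pyridyl member, -0.23 e. At the sulfur, the charge on S3 at the transition state of the 2-pyridyl member, -0.03 e, is more positive than that at the transition state of the tert-butyl member, -0.07 e.

B: Does the charge on S3 at the transition state go along with the barrier in this pair?

A: In this pair the lower barrier in electronic energy above the reactant at its lowest located minimum at ωB97M-V/def2-TZVP//B3LYP-D3(BJ)/def2-SVP in the gas phase goes with the less negative charge on S3 at the transition state.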